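A: On `C/[N:4]=[C:3](\C(F)(F)F)[O:6][c:8]1cccc(C#N)c1>>C[N:4]([C:3](C(F)(F)F)=[O:6])[c:8]1cccc(C#N)c1` the forecaster pictured the aryl carbon C8 moving within the molecule from O6 to N4.

B: What is the step called?

A: The step drawn here, read from left to right, is a Chapman rearrangement.

B: What does the drawing itself give us?

A: On the left O6 joins C8 of the ring to C3. C3 carries the trifluoromethyl group and a double bond to N4, and N4 bears the methyl group. The cyano group stands meta to C8. On the right N4 holds C8, the methyl group and C3, and C3 is a carbonyl carbon. So C8-N4 forms and C8-O6 breaks, while O6-C3 rises to a double bond and C3-N4 drops to a single bond.

B: How did the forecaster get from there to a barrier?

A: The forecaster reasoned that the lone pair of N4 would attack C8 from within the molecule. It expected the ring to distort toward a tetrahedral carbon at C8.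

B: What would push the reaction along?

A: The forecaster argued that forming the amide carbonyl would give a large driving force.

B: And the substituents?

A: The forecaster judged that the cyano group could help only inductively from its meta position. It thought the trifluoromethyl group would weaken N4 as a nucleophile and would also make O6 a better leaving group. It concluded that these two effects should leave the barrier nearly unchanged. It assumed that the methyl group on N4 would cost little.

B: So what stands against the drive?

A: The forecaster reasoned that the cyclic geometry through C8, O6, C3 and N4 should be costly, and that the distortion of the ring would add to the cost. It concluded that these costs would keep the barrier in the range of related aryl migrations.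

B: And the shape of the transition state?

A: The forecaster pictured C8 bound to both O6 and N4 in a roughly symmetrical arrangement. It expected both bonds at C8 to be clearly stretched. It reasoned that forming and breaking would run nearly synchronously. The forecaster concluded that the transition state should be central.

B: Now the calculation. How high is the climb?

A: For the energies, unless something else is named, barriers are counted from the reactant at its lowest located minimum and given in free energy (low modes after Grimme, 1 M), in the gas phase, at M06-2X/def2-TZVP//B3LYP-D3(BJ)/def2-SVP. The climb comes out as a 44.4 kcal/mol barrier at M06-2X/def2-TZVP//B3LYP-D3(BJ)/def2-SVP in the gas phase, in free energy (low modes after Grimme, 1 M), above the reactant at its lowest located minimum. The blind forecast of 32.0 kcal/mol for the barrier in free energy (low modes after Grimme, 1 M) above the reactant at its lowest located minimum at M06-2X/def2-TZVP//B3LYP-D3(BJ)/def2-SVP in the gas phase turned out 12.4 kcal/mol too low.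

B: Where does the path end?

A: The step closes with a reaction energy of -17.0 kcal/mol at M06-2X/def2-TZVP//B3LYP-D3(BJ)/def2-SVP in the gas phase, in free energy (low modes after Grimme, 1 M), between the reactant and the product, each at its lowest located minimum.

B: Take the breaking bond next.

A: The path opens with C8-O6 measuring 1.38 Å at the reactant end of the path, and then comes C8-O6 measuring 1.76 Å at the transition state. The forecast of 1.90 Å for C8-O6 turned out 0.14 Å too long, which counts as a hit.

B: And the forming bond?

A: The optimised structure has C8-N4 measuring 1.89 Å. The forecast of 1.95 Å for C8-N4 turned out 0.06 Å too long, which counts as a hit. The path closes with C8-N4 measuring 1.43 Å at the product end of the path.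

B: How do the bond orders look at that point?

A: Here charges are IAO charges and bond orders are Wiberg bond orders in the IAO basis, at B3LYP-D3(BJ)/def2-SVP. The aryl carbon shows C8-N4 with a bond order of 0.48 at the transition state and C8-O6 with a bond order of 0.53. Through C3 the calculation has O6-C3 with a bond order of 1.31 and C3-N4 with a bond order of 1.58.

B: What do the charges on the three atoms of the shift do?

A: The nitrogen pairs N4 with a charge of -0.29 e at the reactant end of the path with N4 with a charge of -0.22 e at the transition state. The oxygen pairs O6 with a charge of -0.30 e at the reactant end of the path with O6 with a charge of -0.38 e at the transition state. The aryl carbon pairs C8 with a charge of 0.21 e at the reactant end of the path with C8 with a charge of 0.24 e at the transition state.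

B: How far along the way are the two main bonds?

A: C8-N4 has covered 48% of the way to its product bond order, and C8-O6 has covered 46% of the way to its product bond order. On average the two forming and breaking bonds stand at 47% of their change in bond order. Along the path the bonds change in one stage. On the position of the transition state, the blind forecast that the transition state would be central holds: this is a central transition state.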